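At the reactant end of the path stand a nitrile sulfide and an imine, drawn with labels on the reacting atoms: `FC(F)(F)[C:8]#[N+:4][S-:9].FC(F)(F)/[N:7]=[CH:3]/c1ccccc1>>FC(F)(F)[C:8]1=[N:4][S:9][N:7](C(F)(F)F)[C@@H:3]1c1ccccc1`. As drawn, from left to right, this step is a 1,3-dipolar cycloaddition of a nitrile sulfide to an imine. This way round is computed here as a rival to the other one; whether partners of these two kinds take it in an experiment is not said here.

Read the left side atom by atom. In the nitrile sulfide, C8 carries a trifluoromethyl group and is joined by a triple bond to N4, which in turn is bound to the terminal S9; N4 bears a formal positive charge and S9 a formal negative one. In the imine, C3 carries a phenyl ring and one hydrogen and is joined by a double bond to N7, and N7 carries the other trifluoromethyl group.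

The right side holds a single molecule, `FC(F)(F)[C:8]1=[N:4][S:9][N:7](C(F)(F)F)[C@@H:3]1c1ccccc1`, with a five-membered ring and no formal charges. Going round that ring one meets C8, N4, S9, N7 and C3, and then C8 again. Two bonds form, C8-C3 and S9-N7. In the drawing, C8-N4 drops to a double bond and C3-N7 drops to a single bond. C3 keeps its phenyl ring and its hydrogen and becomes a stereocentre, drawn with one configuration.

From here on, energies are given in electronic energy at B3LYP-D3(BJ)/def2-SVP in the gas phase, unless something else is named, and a barrier is counted from the complex of the two partners. Also, by bond order is meant the Wiberg bond order in the IAO basis.

How far apart are C8 and C3, and S9 and N7, at the opening of the stretch in which the bonds change? 2% into the stretch of the path in which the bonds change, the electronic energy at B3LYP-D3(BJ)/def2-SVP in the gas phase stands at 4.9 kcal/mol above the complex of the two partners; C8-C3 is 2.56 Å long (bond order 0.07), S9-N7 is 2.90 Å long (0.05).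

Where on the path does the transition state lie? The transition state comes at 41% of the stretch of the path in which the bonds change.

How high does it stand? The calculation gives a barrier of 12.0 kcal/mol in electronic energy above the complex of the two partners at B3LYP-D3(BJ)/def2-SVP in the gas phase. Beside it stands a barrier of 12.9 kcal/mol in electronic energy above the complex of the two partners at ωB97M-V/def2-TZVP//B3LYP-D3(BJ)/def2-SVP in the gas phase.

How much of their change in bond order have the two forming bonds made at that saddle point? The two forming bonds have made 34% of their change in bond order at the transition state, on average: by that measure (under 40% early, over 60% late) it is early; where it lies on the way, in per cent of the stretch, is another measure. The path has a single stage.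

And how do C8-C3 and S9-N7 stand near the close of the stretch? 98% into the stretch of the path in which the bonds change, the electronic energy at B3LYP-D3(BJ)/def2-SVP in the gas phase stands at 18.5 kcal/mol below the complex of the two partners; C8-C3 is 1.56 Å long (bond order 0.94), S9-N7 is 1.92 Å long (0.83).

The point at 98% of that stretch is not the path's end: its energy stands 5.4 kcal/mol above the minimum at the product end of the path. The step has a -23.9 kcal/mol reaction energy in electronic energy between the minima at the two ends of the path at B3LYP-D3(BJ)/def2-SVP in the gas phase. B3LYP-D3(BJ)/def2-SVP puts this step's reaction energy too high: on the same geometries ωB97M-V/def2-TZVP gives -37.9 kcal/mol.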